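`CCOc1cc[c:6]([O:5][C:9](SC)=[S:4])cc1`

Which number do I mean when I say "the barrier" of this step?

Start with the bonds at C6 in `CCOc1cc[c:6]([O:5][C:9](SC)=[S:4])cc1>>CCOc1cc[c:6]([S:4][C:9](SC)=[O:5])cc1`: C6-S4 forms and C6-O5 breaks. In the same step O5-C9 rises to a double bond and C9-S4 drops to a single bond. C6 is a ring carbon, and it trades its oxygen for sulfur; the ethoxy group at the opposite ring position and the methylthio group on C9 are the same on both sides of the arrow.

The step drawn here, read from left to right, is a 1,3 shift of an aryl group from oxygen to sulfur in O-aryl thiono compounds.

One saddle point lies between these two structures, and you can fairly ask three things of it. How high is it above the start? How far does that height move as we change the kind of energy we quote? And from where do we begin the count?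

Let us fix the terms. What follows is electronic energy at ωB97M-V/def2-TZVP on geometries from B3LYP-D3(BJ)/def2-SVP in the gas phase, with each barrier counted from the reactant at its lowest located minimum, wherever nothing else is named. Those terms give the step a 44.1 kcal/mol barrier at ωB97M-V/def2-TZVP//B3LYP-D3(BJ)/def2-SVP in the gas phase, in electronic energy, above the reactant at its lowest located minimum.

Now walk through the kinds of energy, one at a time, keeping the same saddle point. With zero-point energy the count stands at a 42.4 kcal/mol barrier at ωB97M-V/def2-TZVP//B3LYP-D3(BJ)/def2-SVP in the gas phase, in electronic energy with zero-point energy, above the reactant at its lowest located minimum. Next comes a 42.3 kcal/mol barrier at ωB97M-V/def2-TZVP//B3LYP-D3(BJ)/def2-SVP in the gas phase, in enthalpy, above the reactant at its lowest located minimum. The free energy then yields a 43.2 kcal/mol barrier at ωB97M-V/def2-TZVP//B3LYP-D3(BJ)/def2-SVP in the gas phase, in free energy (harmonic, 1 atm), above the reactant at its lowest located minimum. Treating the low modes differently gives a 42.6 kcal/mol barrier at ωB97M-V/def2-TZVP//B3LYP-D3(BJ)/def2-SVP in the gas phase, in free energy (low modes after Grimme, 1 atm), above the reactant at its lowest located minimum.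

The last item on this walk is the standard state. For a dissolved species, the standard state of a free energy is the reference concentration at which that species is counted. Changing the reference gives a 43.2 kcal/mol barrier at ωB97M-V/def2-TZVP//B3LYP-D3(BJ)/def2-SVP in the gas phase, in free energy (harmonic, 1 M), above the reactant at its lowest located minimum. With the low modes treated as in the previous case, we reach a 42.6 kcal/mol barrier at ωB97M-V/def2-TZVP//B3LYP-D3(BJ)/def2-SVP in the gas phase, in free energy (low modes after Grimme, 1 M), above the reactant at its lowest located minimum.

Now the starting point. This step starts from one molecule, so there are no separated partners to count from. Where does the path itself begin? The calculation has a 44.1 kcal/mol barrier at ωB97M-V/def2-TZVP//B3LYP-D3(BJ)/def2-SVP in the gas phase, in electronic energy, above the minimum at the reactant end of the path.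

Finally, consider where the step leads. The path ends with a -15.8 kcal/mol reaction energy at ωB97M-V/def2-TZVP//B3LYP-D3(BJ)/def2-SVP in the gas phase, in electronic energy, between the minima at the two ends of the path. It also shows a -14.1 kcal/mol reaction energy at B3LYP-D3(BJ)/def2-SVP in the gas phase, in electronic energy, between the minima at the two ends of the path.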